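Read as drawn, the open-chain reactant `C/[N:1]=[C:2](C)\[CH:8]=[CH:9]/N` is a chain of four reacting atoms, N1, C2, C8 and C9. N1 is an imine nitrogen that bears a methyl group; C2, its doubly bonded partner, bears a second methyl group; C8 carries only hydrogen; and C9, the far end of the carbon-carbon double bond, bears a primary amino group. The product `C[N:1]1[C:2](C)=[CH:8][CH:9]1N` holds the same atoms in a ring. To get there, C9-N1 forms. C8-C9 drops to a single bond, C2-C8 rises to a double bond, and C2-N1 drops to a single bond. The whole change is written as `C/[N:1]=[C:2](C)\[CH:8]=[CH:9]/N>>C[N:1]1[C:2](C)=[CH:8][CH:9]1N`. At the saddle point the reacting atoms form a ring of four atoms.

The saddle point and the minima on both sides of it were optimised at B3LYP-D3(BJ)/def2-SVP in the gas phase, and every other level discussed below is a single point on those structures. Two questions are open. How high is the barrier to this closure at the level of the optimisation? And by how much does the number differ when the same structures are taken to the other levels?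

As a convention for what comes next, energies are given in electronic energy at B3LYP-D3(BJ)/def2-SVP in the gas phase, unless something else is named, and a barrier is counted from the minimum at the reactant end of the path. For the closure of N1 onto C9 the calculation finds a barrier in electronic energy above the minimum at the reactant end of the path at B3LYP-D3(BJ)/def2-SVP in the gas phase that comes to 59.3 kcal/mol. The ring-closed minimum is then placed by a reaction energy in electronic energy between the minima at the two ends of the path at B3LYP-D3(BJ)/def2-SVP in the gas phase that comes to 18.3 kcal/mol.

The nearest level by name leaves out the dispersion term alone. There the computed values are a barrier in electronic energy above the minimum at the reactant end of the path at B3LYP/def2-SVP//B3LYP-D3(BJ)/def2-SVP in the gas phase that comes to 59.3 kcal/mol and a reaction energy in electronic energy between the minima at the two ends of the path at B3LYP/def2-SVP//B3LYP-D3(BJ)/def2-SVP in the gas phase that comes to 17.4 kcal/mol. On the part of that term, at B3LYP-D3(BJ)/def2-SVP, in electronic energy, the D3(BJ) dispersion term moves the barrier, counted from the minimum at the reactant end of the path, by 0.0 kcal/mol, which counts as about the same.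

The remaining level differs from that of the optimisation in both its parts. Its single points give a barrier in electronic energy above the minimum at the reactant end of the path at ωB97M-V/def2-TZVP//B3LYP-D3(BJ)/def2-SVP in the gas phase that comes to 62.3 kcal/mol, with a reaction energy in electronic energy between the minima at the two ends of the path at ωB97M-V/def2-TZVP//B3LYP-D3(BJ)/def2-SVP in the gas phase that comes to 15.4 kcal/mol. What is shown concerns these three levels and this one saddle point only: in electronic energy in the gas phase, the change from B3LYP-D3(BJ)/def2-SVP to ωB97M-V/def2-TZVP//B3LYP-D3(BJ)/def2-SVP raises the barrier, counted from the minimum at the reactant end of the path, by 3.0 kcal/mol.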